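`CC(=O)O[C:5]1=[C:8](C(C)(C)C)[O:10][C:3](=[O:2])[C:4]1=O>>CC(=O)O[C:5]([C:8](C(C)(C)C)=[O:10])=[C:4]=O.[C-:3]#[O+:2]`

`CC(C)(C)[C:8]1=[C:5](c2ccco2)[C:4](=[O:1])[C:3](=[O:2])[O:10]1>>CC(C)(C)[C:8]([C:5](c1ccco1)=[C:4]=[O:1])=[O:10].[C-:3]#[O+:2]`

The two reactions drawn here belong to one class: read from left to right, each is a loss of carbon monoxide from a furan-2,3-dione to an alpha-oxoketene.

The single change: the acetoxy member has an acetoxy group on C5, and the 2-furyl member has a 2-furyl group on that same atom. The acetoxy group is attached through its ester oxygen, the 2-furyl group through the furan carbon next to the furan oxygen. The rest of the two reactants is identical.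

Each reactant is a five-membered ring of four carbons and one oxygen. Going round it, for both members: C5 is double-bonded to C8; C8 carries a tert-butyl group and is bonded to the ring oxygen O10; O10 is bonded to C3, a carbonyl carbon with O2; C3 is bonded to C4, a second carbonyl carbon; and C4 closes the ring back to C5.

Two bonds break in both reactions, O10-C3 and C3-C4, and that opens the ring and releases C3 with O2 as carbon monoxide. In the remaining chain, O10-C8 rises to a double bond, C5-C8 drops to a single bond and C4-C5 rises to a double bond; in the carbon monoxide, C3-O2 rises to a triple bond. C4 is now the ketene carbon, and C8 is a ketone carbon bearing the tert-butyl group.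

The changed group stays on C5 in the ketene product. No bond at C5 breaks, but C5 is next to C4, one end of the broken C3-C4, and its own bonds to C4 and C8 change order as drawn.

Every barrier below is an electronic energy in the gas phase; no structure is optimised anew for either level: the geometries are those of B3LYP-D3(BJ)/def2-SVP; a gap is called only where it is larger than 1.0 kcal/mol; the zero of both barriers is the reactant at its lowest located minimum.

At M06-2X/def2-TZVP the calculation gives 34.5 kcal/mol for the acetoxy member and 33.1 kcal/mol for the 2-furyl member: the two lie 1.4 kcal/mol apart, and the 2-furyl member has the lower barrier.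

The barriers at ωB97M-V/def2-TZVP are 33.4 kcal/mol for the acetoxy member and 31.5 kcal/mol for the 2-furyl member; the 2-furyl member's is the lower by 1.9 kcal/mol.

The acetoxy member's barrier moves by -1.1 kcal/mol from M06-2X/def2-TZVP to ωB97M-V/def2-TZVP, the 2-furyl member's by -1.6 kcal/mol; the gap, the 2-furyl member's barrier less the acetoxy member's, goes from -1.4 kcal/mol to -1.9 kcal/mol: a move of 0.5 kcal/mol.

Over 345 counted pairs, made of 238 reactions of this class, a barrier's move has a median size of 1.2 kcal/mol, a gap's move one of 0.2 kcal/mol, and eight of ten gaps move by no more than 0.6 kcal/mol; counted over the 196 pairs whose gap is called at M06-2X/def2-TZVP: the same order at ωB97M-V/def2-TZVP in 186, the other order in none, too close to call in 10; this pair is one of those counted.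

Turning to a further pair of the class, the gap at M06-2X/def2-TZVP carries over to ωB97M-V/def2-TZVP as it is, within 0.6 kcal/mol in eight cases of ten; a barrier by itself moves by 1.2 kcal/mol in the median, at least twice as far as a gap (0.2 kcal/mol); none of these numbers says how accurate either level is.

Worked on this pair: a move of 0.5 kcal/mol, within the 0.6 kcal/mol that eight of ten keep; and the order stands: the lower barrier is the 2-furyl member's at M06-2X/def2-TZVP and at ωB97M-V/def2-TZVP.

How often such an estimate holds was counted on some computed cases of the class; for further cases it may hold less often.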